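Start with the drawn structure, `C=[CH:4][O:3][C:1](=C)[NH2:7]`. The oxygen O3 is the bridge of a divinyl-type ether. On one side it holds C4, the inner carbon of a plain vinyl group, which carries a hydrogen and a terminal methylene. On the other side it holds C1, which carries its own terminal methylene and, in addition, the amino group N7. N7 and C4 are thus separated by two atoms, C1 and O3.

The products are `C=[C:1]=[O:3]` and `C=[CH:4][NH2:7]`. Reading the labels across, the amino group has changed its carbon. N7-C4 forms, C4-O3 breaks and C1-N7 breaks. C1-O3 rises to a double bond, so C1 ends up as the central carbon of the cumulated fragment, with its methylene on one side and O3 on the other. The vinyl group keeps its double bond and now bears nitrogen where it bore oxygen. At the saddle point the reacting atoms C1, O3, C4 and N7 form a ring of four atoms.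

The saddle point and the minima on both sides of it were optimised at B3LYP-D3(BJ)/def2-SVP; every other level is a single point on those structures. That leaves three practical questions. How high is the climb for this swap of nitrogen for oxygen on C4? What does each other level make of it? And what is the energy balance between the two ends of the path?

A word on conventions before the energies: what follows is electronic energy at B3LYP-D3(BJ)/def2-SVP in the gas phase wherever nothing else is named, with each barrier counted from the minimum at the reactant end of the path.

As for the climb, with the saddle point and the minima on both sides kept as optimised at B3LYP-D3(BJ)/def2-SVP, the barrier in electronic energy above the minimum at the reactant end of the path in the gas phase comes to 57.3 kcal/mol at B3LYP-D3(BJ)/def2-SVP, 57.8 kcal/mol at B3LYP/def2-SVP, 58.9 kcal/mol at M06-2X/def2-TZVP and 56.3 kcal/mol at ωB97M-V/def2-TZVP.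

The balance across the step comes next. At the geometry's own level the path has a reaction energy in electronic energy between the minima at the two ends of the path at B3LYP-D3(BJ)/def2-SVP in the gas phase that comes to 5.3 kcal/mol. Leaving off the dispersion term yields a reaction energy in electronic energy between the minima at the two ends of the path at B3LYP/def2-SVP//B3LYP-D3(BJ)/def2-SVP in the gas phase that comes to 4.8 kcal/mol. The next single point returns a reaction energy in electronic energy between the minima at the two ends of the path at M06-2X/def2-TZVP//B3LYP-D3(BJ)/def2-SVP in the gas phase that comes to 5.7 kcal/mol. The remaining one has a reaction energy in electronic energy between the minima at the two ends of the path at ωB97M-V/def2-TZVP//B3LYP-D3(BJ)/def2-SVP in the gas phase that comes to 4.2 kcal/mol.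

Now the shifts of the barrier against the geometry's own level, in that order of levels. In electronic energy in the gas phase, the change from B3LYP-D3(BJ)/def2-SVP to B3LYP/def2-SVP//B3LYP-D3(BJ)/def2-SVP moves the barrier, counted from the minimum at the reactant end of the path, by 0.5 kcal/mol, which counts as about the same. In electronic energy in the gas phase, the change from B3LYP-D3(BJ)/def2-SVP to M06-2X/def2-TZVP//B3LYP-D3(BJ)/def2-SVP raises the barrier, counted from the minimum at the reactant end of the path, by 1.6 kcal/mol. In electronic energy in the gas phase, the change from B3LYP-D3(BJ)/def2-SVP to ωB97M-V/def2-TZVP//B3LYP-D3(BJ)/def2-SVP moves the barrier, counted from the minimum at the reactant end of the path, by 1.0 kcal/mol, which counts as about the same.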